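For the step `C[C@@H:1]1[O:9][C:2](=O)[CH2:8][CH:7]=[C:6]1c1cc(F)cc(F)c1>>C/[CH:1]=[C:6](/c1cc(F)cc(F)c1)[CH:7]=[CH2:8].O=[C:2]=[O:9]`, where along its path does the saddle point lie, how does that position go with the reaction energy inside the class and from class to class, and does this step go with its class?

The bonds that have to be broken are C8-C2 and C1-O9, and the bonds that have to be made are double bonds out of single ones: C8-C7, C6-C1 and O9-C2 each rise to a double bond, while C7-C6 drops to a single bond. The step drawn here, read from left to right, is a retro-hetero-Diels-Alder loss of carbon dioxide from a 3,6-dihydro-2-pyranone to a diene.

The reactant `C[C@@H:1]1[O:9][C:2](=O)[CH2:8][CH:7]=[C:6]1c1cc(F)cc(F)c1` is a six-membered ring built from C1, O9, C2, C8, C7 and C6. O9 is the ring oxygen, and it links C1 to C2. C2 is the carbonyl carbon of a cyclic ester: besides O9 and C8 it carries an exocyclic oxygen by a double bond. C8 is a methylene group between C2 and C7. C7 carries one hydrogen and is joined to C6 by the ring's double bond. C6 is also bonded to C1 and bears the aryl group, a phenyl ring with fluorine atoms at both meta positions. C1 carries one hydrogen and a methyl group, and it is the stereocentre of the ring.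

Breaking C8-C2 and C1-O9 separates the ring into two fragments. C2 leaves with O9 and its exocyclic oxygen as carbon dioxide `O=C=O`. The four carbons C1, C6, C7 and C8 stay joined as the chain of the diene `[CH2:8]=[CH:7]/[C:6](=[CH:1]\C)c1cc(F)cc(F)c1`. In that diene C1 and C6 share one double bond, C7 and C8 share the other, and C7-C6 is the single bond that links them. C8 is now the methylene end of the diene, and C1 has lost its stereocentre. Of the carbons in the diene chain, C1 carries the methyl group and C6 the aryl group, while C7 and C8 carry hydrogen alone.

Energies are electronic, at B3LYP-D3(BJ)/def2-SVP in the gas phase, counted from the minimum at the reactant end of the path; how far a bond has come means the share made of its change in Wiberg bond order between the path's two ends. 44.6 kcal/mol up to the saddle point, +2.4 kcal/mol from end to end of the path. At the saddle point C8-C2 measures 1.81 Å (bond order 0.57) and C1-O9 measures 2.20 Å (bond order 0.25). On the mean the two breaking bonds have come 56% of their way at the saddle point; the 409 steps of its class computed alike show a median of 53%, eight of ten between 50% and 56%: this step lies at the upper edge of that span, within a point of its end. These steps split at their median reaction energy, -0.4 kcal/mol: the half with the lower reaction energies has its saddle points at a median of 53%, the other half at 54%: within a point of each other: in this class the two halves do not part; this step is of the half with the higher reaction energies. Three classes computed alike, in the order of their median reaction energies, each with that median and with the median of how far the bonds have come at its saddle points: 145 steps of the kind a 1,3-dipolar cycloaddition of an azide to an alkyne: -66.6 kcal/mol, 22%; 37 steps of the kind a transfer of two hydrogens from formic acid to an imine, drawn as one step: -17.3 kcal/mol, 50%; this step's own class, 409 steps: -0.4 kcal/mol, 53%. In 0 of every 100 steps of this step's class the bond that stands in C8-C2's place is further along at the saddle point than the one in C1-O9's, in 100 the other way round; in 0 the two are level or no call can be made; in this step C1-O9 is the further along. On a next step of this step's class allow for 3 points to either side of the class's median: eight of ten or more of its steps lie within that.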